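Reading the drawing. In the ylide `C/[N+:9]([CH2-:2])=[CH:7]/C#N`, N9 carries a methyl group and the formal positive charge, C2 is a methylene end with the formal negative charge, and C7 carries one hydrogen and a cyano group. In the alkyne `CC[C:4]#[CH:6]`, C4 carries an ethyl group and C6 is the terminal carbon with one hydrogen. The product is `CC[C:4]1=[CH:6][C@H:7](C#N)[N:9](C)[CH2:2]1`. As drawn, from left to right, this step is a 1,3-dipolar cycloaddition of an azomethine ylide to an alkyne.

Two bonds form. The new bond C7-C6 links the cyano-bearing carbon to the terminal alkyne carbon, and the new bond C2-C4 links the methylene end to the ethyl-bearing carbon. The triple bond C6-C4 drops to a double bond. The product has no formal charges, N9 is a neutral nitrogen, and its double bond to C7 is gone. C7 is now a stereocentre, drawn as one configuration, with bonds to a hydrogen, the cyano group, C6 and N9. The product ring has five atoms, with N9 between C2 and C7.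

A solvent model enters by single points alone, on the geometries optimised in the gas phase; the zero of every barrier is the separated molecules; barriers are told in electronic energy, at B3LYP-D3(BJ)/def2-SVP. From the gas phase to a conductor-like polarizable continuum model of toluene this step's barrier goes from 2.5 kcal/mol to 4.1 kcal/mol, and the shift is +1.6 kcal/mol. Across the 142 steps counted in this class, the shift of the barrier has +1.4 kcal/mol as its median and +1.0 kcal/mol to +1.7 kcal/mol as the span of eight in ten; this step belongs to those counted and lies within that span. For a further step that belongs to this class, the estimate of the barrier in the conductor-like model of toluene is the value in the gas phase plus 1.4 kcal/mol; the margin that goes with the estimate is 0.4 kcal/mol (so far does the span reach from its median); no error of a continuum model is in that margin, only the spread of the shift. Taking this step as the case, 2.5 kcal/mol plus 1.4 kcal/mol is 3.9 kcal/mol; computed in the conductor-like model of toluene, the barrier is 4.1 kcal/mol, a distance of 0.2 kcal/mol, inside the margin; had nothing been added, 1.6 kcal/mol would lie between the two.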